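`[H]/N=[C:3](/N)[CH:8](C)[C:2](O)=[O:5]`

C3-O5 and C8-C3 are the bonds to be made and broken in the reaction `[H]/N=[C:3](/N)[CH:8](C)[C:2](O)=[O:5]>>[H]/N=[C:3](/N)[O:5]/[C:2](O)=[CH:8]/C`. A class means here the same pattern of bonds that form, break or change their order, between the same elements; its members are steps of two public data sets, computed anew. The reactant is a carboxylic acid with an amidine carbon attached to its alpha carbon, and its chain runs C3, C8, C2. C3 is the amidine carbon: it carries a doubly bonded imine nitrogen, which bears one hydrogen, and a singly bonded amino group, and its remaining bond runs to C8. C8 is a saturated carbon with one hydrogen and a methyl group in addition to its bonds to C3 and C2. C2 is the carboxyl carbon, carrying a hydroxyl group and the carbonyl oxygen O5. O5 is doubly bonded to C2 and has no other bond. Along the chain, two atoms, C8 and C2, lie between C3 and O5. Both species are neutral as drawn, both are open-chain, and the two sides contain the same atoms, so the reaction is an isomerisation. The amidine unit migrates from C8 to O5: C8-C3 breaks and C3-O5 forms in the same step. C8-C2 rises to a double bond, and C2-O5 drops to a single bond. Every hydrogen stays on its atom, and the bonds from C3 to its two nitrogens are drawn unchanged. New in the product are the oxygen bridge from C3 through O5 to C2 and the carbon-carbon double bond at C2, whose ends bear the hydroxyl group on C2 and the hydrogen and methyl group on C8. At the saddle point, the reacting atoms C3, C8, C2 and O5 form a ring of four atoms. On geometries from B3LYP-D3(BJ)/def2-SVP throughout: electronic energies in the gas phase, with barriers from the minimum at the reactant end of the path. 79.9 kcal/mol at M06-2X/def2-TZVP, 79.4 kcal/mol at ωB97M-V/def2-TZVP: this step's barrier moves by -0.5 kcal/mol between the two. Of its class 241 steps are computed alike: for them that move has a median of -0.4 kcal/mol, and eight of ten lie between -1.3 kcal/mol and +0.7 kcal/mol: this step lies inside that span. A small median move, -0.4 kcal/mol: what counts on a next step of this class computed alike is the allowance, 1.1 kcal/mol around the barrier at M06-2X/def2-TZVP with the median added: it held in eight of ten or more of these steps. This step's own sum, 79.5 kcal/mol, misses its barrier at ωB97M-V/def2-TZVP by 0.1 kcal/mol: within the allowance; with nothing added the two barriers lie 0.5 kcal/mol apart; this step is itself among the 241 steps counted.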